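Look first at what sits around the reacting atoms in `COC(=O)CC[S:3]C.C[CH2:7][Cl:5]>>COC(=O)CC[S@+:3](C)[CH2:7]C.[Cl-:5]`. S3 carries a methyl group and a chain of two methylene groups that runs on to a methyl ester. C7 is a methylene carbon with a methyl group on one side and the chlorine Cl5 on the other. Both molecules on the left are neutral. On the right you find a cation with its positive charge on S3, and a free chloride anion. The step drawn here, read from left to right, is a bimolecular alkylation of a sulfide by an alkyl halide to a sulfonium salt. Which bonds must change? You can read that off the drawing: S3-C7 forms and C7-Cl5 breaks, so sulfur picks up the ethyl group and chlorine leaves as the anion.

How hard should that be, judging from the structures alone? The forecaster reasoned that S3 would be a soft but neutral and rather weak nucleophile. It thought the ester group would dampen that sulfur only slightly. It judged chloride a mediocre leaving group. It argued that the primary carbon C7 would leave backside approach open. And where should the step end? The forecaster reasoned that making ions from neutral molecules would be costly on its own. It expected the polar continuum to stabilise the separated cation and anion. It concluded that the step would end slightly uphill.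

Now to the calculation. Before you see a figure, note that barriers are counted from the separated molecules; unless something else is named they are given in electronic energy, in a conductor-like polarizable continuum model of acetonitrile, at ωB97M-V/def2-TZVP//B3LYP-D3(BJ)/ma-def2-SVP (with p functions on hydrogen); the geometries were optimised in that medium too. So how high is the climb? The saddle point of this step gives a barrier in electronic energy above the separated molecules at ωB97M-V/def2-TZVP//B3LYP-D3(BJ)/ma-def2-SVP (with p functions on hydrogen) in a conductor-like polarizable continuum model of acetonitrile that comes to 23.1 kcal/mol. The blind forecast of 26.0 kcal/mol for the barrier in electronic energy above the separated molecules at ωB97M-V/def2-TZVP//B3LYP-D3(BJ)/ma-def2-SVP (with p functions on hydrogen) in a conductor-like polarizable continuum model of acetonitrile lies 2.9 kcal/mol over the calculated value.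

What happens when you change the method for the energy and leave the geometries alone? Keeping the structures of the saddle point and of the minima on both sides as B3LYP-D3(BJ)/ma-def2-SVP (with p functions on hydrogen) gave them, the barrier in electronic energy above the separated molecules in a conductor-like polarizable continuum model of acetonitrile is 14.2 kcal/mol at B3LYP-D3(BJ)/ma-def2-SVP (with p functions on hydrogen), 16.6 kcal/mol at B3LYP-D3(BJ)/def2-TZVP, 23.9 kcal/mol at M06-2X/def2-TZVP and 23.1 kcal/mol at ωB97M-V/def2-TZVP.

And the surrounding medium? Going from the gas phase to a conductor-like polarizable continuum model of dichloromethane at B3LYP-D3(BJ)/ma-def2-SVP (with p functions on hydrogen), both on the geometries optimised in a conductor-like polarizable continuum model of acetonitrile, in electronic energy, lowers the barrier, counted from the separated molecules, by 9.3 kcal/mol. Then, going from the gas phase to a conductor-like polarizable continuum model of acetonitrile at B3LYP-D3(BJ)/ma-def2-SVP (with p functions on hydrogen), both on the geometries optimised in a conductor-like polarizable continuum model of acetonitrile, in electronic energy, lowers the barrier, counted from the separated molecules, by 10.6 kcal/mol. And finally, going from the gas phase to a conductor-like polarizable continuum model of water at B3LYP-D3(BJ)/ma-def2-SVP (with p functions on hydrogen), both on the geometries optimised in a conductor-like polarizable continuum model of acetonitrile, in electronic energy, lowers the barrier, counted from the separated molecules, by 10.8 kcal/mol.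

Where does the step lead, then? The path has a reaction energy in electronic energy between the minima at the two ends of the path at ωB97M-V/def2-TZVP//B3LYP-D3(BJ)/ma-def2-SVP (with p functions on hydrogen) in a conductor-like polarizable continuum model of acetonitrile that comes to -4.8 kcal/mol. It also has a reaction energy in electronic energy between the minima at the two ends of the path at B3LYP-D3(BJ)/ma-def2-SVP (with p functions on hydrogen) in a conductor-like polarizable continuum model of acetonitrile that comes to -8.3 kcal/mol. The separate molecules give a reaction energy in electronic energy between the separate, relaxed molecules of the two sides at ωB97M-V/def2-TZVP//B3LYP-D3(BJ)/ma-def2-SVP (with p functions on hydrogen) in a conductor-like polarizable continuum model of acetonitrile that comes to -0.8 kcal/mol. The blind forecast of 5.0 kcal/mol for the reaction energy in electronic energy between the separate, relaxed molecules of the two sides at ωB97M-V/def2-TZVP//B3LYP-D3(BJ)/ma-def2-SVP (with p functions on hydrogen) in a conductor-like polarizable continuum model of acetonitrile lies 5.8 kcal/mol over the calculated value.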